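Start with what the forecaster could see: the two structures, the bonds that change, the level, the medium and the question asked. It could see no number of the calculation, neither an energy nor a length. So look at the drawing with the same eyes. The reaction is `C[CH3:1].C[N+:8](C)(CN)[O-:7]>>C[CH2:1][OH:7].C[N:8](C)CN`. Partner A is `C[N+:8](C)([O-:7])CN`, which bears O7 and N8, and partner B is `C[CH3:1]`, which bears C1 and H1. In the first molecule, N8 carries a formal positive charge and O7 a formal negative charge. N8 also bears two methyl groups and an aminomethyl group. In the second molecule, C1 is one of the two carbons of ethane. Four bonds change: N8-O7 and C1-H1 break, and C1-O7 and O7-H1 form.

What can you reason from that alone? The forecaster pictured O7 sliding into the C1-H1 bond while H1 migrated across to it and the N8-O7 bond severed. It reasoned that the amine would leave as a weakly bound partner. The forecaster thought ethane a poor substrate because its C1-H1 bond should be strong. The aminomethyl group was thought to make the N8-O7 bond somewhat easier to break. The forecaster judged that this would leave the essential difficulty untouched: breaking an unactivated C1-H1 bond in a tight three-centre arrangement. The forecaster inferred the height of the barrier from that difficulty. The forecaster expected strong exothermicity to balance that demanding geometry. It concluded that the transition state would be central. It expected C1-H1 and N8-O7 to be stretched at that point, with neither yet broken.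

Now open the calculation. The optimised saddle point has a single imaginary frequency of 952i cm-1, and the path runs in one stage. Which atoms carry that motion? Of the stretching of the four forming and breaking bonds in the imaginary mode, C1-H1 makes up 60%, and of the stretching of the four forming and breaking bonds in the imaginary mode, O7-H1 makes up 27%.

How high is the climb? Energies are given in electronic energy at M06-2X/def2-TZVP//B3LYP-D3(BJ)/def2-SVP in the gas phase, unless something else is named, and a barrier is counted from the separated molecules. You meet two values for it. One is a barrier in electronic energy above the separated molecules at B3LYP-D3(BJ)/def2-SVP in the gas phase that comes to 41.5 kcal/mol. The other is a barrier in electronic energy above the separated molecules at M06-2X/def2-TZVP//B3LYP-D3(BJ)/def2-SVP in the gas phase that comes to 55.2 kcal/mol. The blind forecast of 44.0 kcal/mol for the barrier in electronic energy above the separated molecules at M06-2X/def2-TZVP//B3LYP-D3(BJ)/def2-SVP in the gas phase came out 11.2 kcal/mol too low. What does the climb pay for at the saddle point? The electronic distortion energy of partner A at B3LYP-D3(BJ)/def2-SVP in the gas phase, 45.1 kcal/mol, is larger than that of partner B, 13.6 kcal/mol. Next comes an electronic interaction energy of -17.3 kcal/mol between the two distorted partners at the transition state at B3LYP-D3(BJ)/def2-SVP in the gas phase. Over the whole step, the calculation arrives at a reaction energy of -37.5 kcal/mol in electronic energy between the separate, relaxed molecules of the two sides at M06-2X/def2-TZVP//B3LYP-D3(BJ)/def2-SVP in the gas phase.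

Let us go through the bonds one at a time, beginning with the bond to the departing amine. The optimised structures have an N8-O7 distance of 1.35 Å at the reactant end of the path and an N8-O7 distance of 1.98 Å at the transition state. The forecast of 1.85 Å for N8-O7 came out 0.13 Å too short, which counts as a hit. Turn to the bond that O7 attacks, where you find a C1-H1 distance of 1.10 Å at the reactant end of the path and a C1-H1 distance of 1.31 Å at the transition state. The forecast of 1.28 Å for C1-H1 came out 0.03 Å too short, which counts as a hit. And the new bonds? The saddle point has an O7-H1 distance of 1.13 Å and a C1-O7 distance of 2.10 Å. The path ends with an O7-H1 distance of 0.99 Å at the product end of the path and a C1-O7 distance of 1.41 Å.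

Where does the charge go? By bond order is meant the Wiberg bond order in the IAO basis, by charge the IAO charge, at B3LYP-D3(BJ)/def2-SVP. Partner B has given up 0.30 e of charge at the transition state, and partner A has taken up 0.30 e of charge at the transition state. On the departing nitrogen you read a charge of 0.25 e on N8 at the reactant end of the path and a charge of -0.05 e on N8 at the transition state.

How far has each bond come? The two bonds being made show an O7-H1 bond order of 0.52 and a C1-O7 bond order of 0.42. The bond order of N8-O7 at the transition state, 0.35, and that of C1-H1, 0.39, are about the same. In terms of progress, N8-O7 has made 71% of its change in bond order at the transition state, and C1-H1 has made 60% of its change in bond order. For the new bonds, O7-H1 has made 68% of its change in bond order, and C1-O7 has made 41% of its change in bond order. N8-O7 is further along than C1-O7 at the transition state. On average the four forming and breaking bonds stand at 60% of their change in bond order at the transition state, and the calculation reports a synchronicity of 0.90 at the transition state. The blind forecast that the transition state would be central holds: this is a central transition state.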